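One bond has to break in `C[C@@H:9]1[C:5](=O)[CH:3]=[C:6]1c1ccccc1>>C/[CH:9]=[C:6](\c1ccccc1)[CH:3]=[C:5]=O`: C5-C9. Nothing has to form between atoms that stand unlinked at the start. The remaining changes lie in bonds already present: C6-C9 rises to a double bond, C5-C3 rises to a double bond, and C3-C6 drops to a single bond. As drawn, from left to right, this step is an electrocyclic ring opening of a cyclobutenone to a vinylketene.

The ring as drawn has four atoms: C9, C5, C3 and C6. C9 carries a methyl group and a hydrogen, C5 the carbonyl oxygen, C3 a hydrogen and C6 a phenyl group, so the bond to be cut joins the methyl-bearing carbon to the carbonyl carbon.

Several questions stand open. How long is C5-C9 at the saddle point, and how much of its bonding remains? What have the neighbouring ring bonds reached by then? Where between ring and open chain does that point lie? Does charge shift on the two carbons that separate? How high is the barrier, and where does the step end?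

By bond order is meant the Wiberg bond order in the IAO basis, by charge the IAO charge, at B3LYP-D3(BJ)/def2-SVP. The optimised structures have C5-C9 at 1.57 Å at the reactant end of the path and C5-C9 at 2.10 Å at the transition state. In the saddle-point structure the breaking bond retains a C5-C9 bond order of 0.42, and C5-C9 stands at 56% of its change in bond order. Around the opening ring, the calculation has a C5-C3 bond order of 1.36, a C6-C9 bond order of 1.29 and a C3-C6 bond order of 1.34. The transition state is central, and the path has a single stage. The motion through this point appears as a single imaginary frequency of 564i cm-1.

On the two separating carbons, the reactant has 0.37 e on C5 at the reactant end of the path and -0.15 e on C9. The saddle point has 0.39 e on C5 at the transition state and -0.21 e on C9.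

For the energetics, energies are given in electronic energy at ωB97M-V/def2-TZVP//B3LYP-D3(BJ)/def2-SVP in the gas phase, unless something else is named, and a barrier is counted from the minimum at the reactant end of the path. Passage through the saddle point costs a 28.0 kcal/mol barrier at ωB97M-V/def2-TZVP//B3LYP-D3(BJ)/def2-SVP in the gas phase, in electronic energy, above the minimum at the reactant end of the path. The open-chain product closes the step with a reaction energy of 3.4 kcal/mol at ωB97M-V/def2-TZVP//B3LYP-D3(BJ)/def2-SVP in the gas phase, in electronic energy, between the minima at the two ends of the path.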